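Student: What does this bicyclic molecule lose, and how high is the barrier to that loss?

Tutor: Start from the groups on and next to the reacting atoms, which can be read off the drawing: `N#C[C:9]1=[C:2](c2ccc(Br)cc2)[C@H:7]2O[C@@H:1]1[CH:6]=[CH:5]2>>N#C[c:9]1[c:2](-c2ccc(Br)cc2)[cH:7]o[cH:1]1.[CH:5]#[CH:6]`. The step drawn here, read from left to right, is a retro-Diels-Alder loss of an alkyne from a 7-oxanorbornadiene to a furan.

In the reactant, C9 bears a cyano group and C2 a para-bromophenyl group, and these two carbons are joined by a double bond. C2 is bonded to C7, and C9 is bonded to C1. C7 and C1 are the two bridgehead carbons: each carries one hydrogen, and the unlabelled oxygen bridges them. The other double bond, C5-C6, has one hydrogen on each carbon and no further group. C5 is bonded to C7, and C6 is bonded to C1. The carbons alone make a six-membered ring of C1, C9, C2, C7, C5 and C6. The oxygen bridge divides it into two five-membered rings, each holding the oxygen, C1 and C7. One of these rings contains the substituted double bond, the other the unsubstituted one.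

Two bonds break in this step: C7-C5 and C1-C6. This releases the two carbons C5 and C6 with their hydrogens, and C5-C6 rises to a triple bond, which makes acetylene. In the other fragment, C7-C2 rises to a double bond, C9-C1 rises to a double bond, and C2-C9 drops to a single bond. The new ring is a furan: the oxygen is flanked by C7 and C1, each with its hydrogen, and C2 and C9 still bear the para-bromophenyl and cyano groups.

Gas phase, electronic energies, barriers from the reactant at its lowest located minimum; the geometries come from B3LYP-D3(BJ)/def2-SVP. Between B3LYP-D3(BJ)/def2-SVP and ωB97M-V/def2-TZVP this step's barrier moves by +3.6 kcal/mol: from 39.8 kcal/mol to 43.4 kcal/mol. The 153 steps of its class computed alike show +5.4 kcal/mol in the median for that change, eight of ten between +3.9 kcal/mol and +7.1 kcal/mol: this step lies under the lower end of that span. What to allow for on a next step of this class computed alike: 1.7 kcal/mol around the barrier at B3LYP-D3(BJ)/def2-SVP with the class's median added, as in eight of ten or more of these steps. For this step the sum is 45.2 kcal/mol and the barrier at ωB97M-V/def2-TZVP 43.4 kcal/mol: 1.8 kcal/mol apart, outside the allowance.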